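`C[C@H:9]1[C:1](=[O:4])[CH2:7][CH:5]=[C:6]1c1ccc(Cl)cc1>>C/[CH:9]=[C:6](\c1ccc(Cl)cc1)[CH:5]=[CH2:7].[C-:1]#[O+:4]`

`C[C@H:9]1[C:1](=[O:4])[CH2:7][CH:5]=[C:6]1C(F)(F)F>>C/[CH:9]=[C:6](\C(F)(F)F)[CH:5]=[CH2:7].[C-:1]#[O+:4]`

Taken from left to right as drawn, each of the two reactions is a cheletropic loss of carbon monoxide from a cyclic ketone to a diene.

The 4-chlorophenyl member and the trifluoromethyl member share one skeleton and one set of reacting atoms. On the left-hand side each has a single molecule, a five-membered ring ketone. Its ring runs C1, C7, C5, C6, C9 and back to C1: C1 is the carbonyl carbon bearing O4, C7 is a methylene, C5 and C6 share the ring's double bond, and C9 carries a methyl group. On the right-hand side each has two molecules: carbon monoxide, made of C1 and O4, and an open-chain diene running C9, C6, C5, C7. Two bonds break, C9-C1 and C7-C1. C9-C6 rises to a double bond, and C5-C7 rises to a double bond. C6-C5 drops to a single bond. C1-O4, a double bond on the left, is a triple bond on the right. One group is changed: C6 carries a 4-chlorophenyl ring in the 4-chlorophenyl member and a trifluoromethyl group in the trifluoromethyl member. On the left-hand side that group sits directly on C6, an atom whose bonds change, and C6 has no bond to C1. On the right-hand side it stands on C6 again, an inner carbon of the diene.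

Two reaction energies within 1.0 kcal/mol of each other are too close to call; otherwise the more negative one is named as the lower; a reaction energy is, for both members, the difference between the separate, relaxed molecules of the two sides, left-hand side subtracted from right-hand side; the structures of reactants and products were optimised once, at B3LYP-D3(BJ)/def2-SVP, and their harmonic frequencies come from that level too; the level B3LYP-D3(BJ)/def2-SVP and the gas phase are common to the four reaction energies; in the zero-point-corrected energy each molecule's electronic energy is raised by the zero-point energy of its harmonic vibrations.

The 4-chlorophenyl member's reaction energy in electronic energy amounts to 30.5 kcal/mol, the trifluoromethyl member's to 32.3 kcal/mol; the difference comes to 1.8 kcal/mol, and the lower value belongs to the 4-chlorophenyl member.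

In the zero-point-corrected energy the 4-chlorophenyl member shows a reaction energy of 26.2 kcal/mol, the trifluoromethyl member one of 28.0 kcal/mol: the 4-chlorophenyl member is lower in reaction energy by 1.8 kcal/mol.

Run the trifluoromethyl member's reaction forwards and the 4-chlorophenyl member's backwards, on paper: the energy of that exchange is the trifluoromethyl member's reaction energy less the 4-chlorophenyl member's.

From electronic energy to the zero-point-corrected energy, -4.3 kcal/mol is the shift of the 4-chlorophenyl member's reaction energy and -4.3 kcal/mol that of the trifluoromethyl member's: the difference stays at +1.8 kcal/mol, the same to the tenth.

For this class the count runs over 320 pairs, which draw on 264 reactions: a pair's difference changes by a median of 0.1 kcal/mol, against 4.1 kcal/mol for a reaction energy alone, both as sizes; in eight pairs out of ten the change is 0.3 kcal/mol or less; ranking is possible in electronic energy for 192 pairs: in the zero-point-corrected energy the ranking comes out the same in 178, opposite in none, too close to call in 14; the pairs counted for the class include this pair.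

Looking ahead to the next pair of this class, estimate the difference in the zero-point-corrected energy by the one in electronic energy; eight times out of ten the two lie within 0.3 kcal/mol; of the 192 ranked pairs the ranking survives in 178; one reaction energy alone shifts by 4.1 kcal/mol in the median, at least double the 0.1 kcal/mol of a difference; whether the harmonic treatment is right in itself, these counts do not say.

In this pair the difference is the same to the tenth at both settings, within the rule's 0.3 kcal/mol; the 4-chlorophenyl member stays the lower member, in electronic energy and in the zero-point-corrected energy.

How often such an estimate holds was counted on some computed cases of the class; for further cases it may hold less often.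

The electronic reaction energies are better taken from ωB97M-V/def2-TZVP, which on the same geometries gives +25.1 kcal/mol for the 4-chlorophenyl member and +27.6 kcal/mol for the trifluoromethyl member.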